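How high is the barrier for the one hydrogen that moves in this reaction? I write it out: `c1c(ccc(Oc2ncc(cc2F)Cl)c1)O[C@@H:9](c1oc(S[C@H](C)C(=O)O)nn1)C.C1([N:2]([O:1])C(c2ccccc21)=O)=O>>Fc1c(Oc2ccc(O[C:9](C)c3nnc(S[C@@H](C(O)=O)C)o3)cc2)ncc(c1)Cl.[OH:1][N:2]1C(c2ccccc2C1=O)=O`.

I compare the two sides atom by atom. In the substrate H9 sits on C9. In the product the former H9 sits on O1. So C9-H9 breaks and H9-O1 forms. Read left to right, the step is a hydrogen atom transfer to the phthalimide N-oxyl radical.

Now the neighbours. I take C9 and list what it carries besides H9: a methyl group, an ether oxygen and a ring carbon. That ring has five atoms: two carbons, two nitrogens and one oxygen. Its other carbon bears a sulfur atom, and the sulfur bears the chain with the acid group. The ether oxygen is bonded to a benzene ring. A second oxygen on that benzene ring links it to a pyridine ring with a chlorine and a fluorine. In the product C9 keeps all three groups and carries the unpaired electron.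

Next, the other partner. O1 carries the unpaired electron and is bonded to N2. N2 sits between two carbonyl carbons. Their ring has five atoms and is fused to a benzene ring.

What do the reacting bonds look like? I begin with the bond that breaks, and the substrate has C9-H9 at 1.10 Å at the path's reactant end. How long are both bonds at the saddle point? The saddle point shows lengths of 1.25 Å for H9-O1 and 1.31 Å for C9-H9. The new bond on the other side has H9-O1 measuring 0.97 Å at the product end.

And what about N2-O1, right beside the reacting oxygen? It is drawn single on both sides, so I need the computed lengths. I set three pictures side by side: an N2-O1 distance of 1.25 Å in the path's first minimum, an N2-O1 distance of 1.32 Å at the transition state and an N2-O1 distance of 1.37 Å in the path's last minimum.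

I turn to the energies and keep to the setting: gas-phase free energy (low modes after Grimme, 298 K, 1 atm), with barriers measured from the two partners' complex. The origin of geometries and energies is OrbMol v2, a neural network potential. The potential was trained to match ωB97M-V/def2-TZVPD. A small network taught on like steps at the potential's target DFT level adjusted the electronic energies and left the geometries unchanged.

So how high is the climb? The computation shows an activation barrier of 17.6 kcal/mol. And where does the step finish? Next comes a reaction energy of 3.2 kcal/mol from start to end of the path, where the products remain together as one complex. The barrier counts from a single arrangement and conformer of the partners, and a lower one may exist. Thermal terms were taken from the potential without the correction.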